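Bonds to make and break in `C[N:2](C)[C:3][CH2:7]C(F)(F)F>>C[N:2](C)/[CH:3]=[CH:7]\C(F)(F)F`: H7-C3 forms, H7-C7 breaks. The step drawn here, read from left to right, is a 1,2-shift of hydrogen in a singlet carbene.

Reading the left side atom by atom: C3 carries N2 with its two methyl groups, is joined to C7, and holds no hydrogen. C7 carries the trifluoromethyl group and two hydrogens, and H7 is one of them. On the right side, the former H7 is bonded to C3, C7 keeps its other hydrogen, and C7-C3 rises to a double bond. The nitrogen and the trifluoromethyl group stay on the carbons they started on. The atom that changes places is H7, and it passes between two neighbouring carbons.

Open questions for these notes. How high is the barrier for this shift? What does the reaction energy come to? And with the level changed, which way does each barrier shift, and by how much?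

The saddle point and the minima on both sides were optimised at B3LYP-D3(BJ)/def2-SVP. Every other level here is a single point on those geometries. Note to self: a barrier always goes with its level, so I keep the name beside each number.

Unless something else is named, an energy here is an electronic energy at B3LYP-D3(BJ)/def2-SVP in the gas phase, and a barrier is counted from the reactant at its lowest located minimum. For H7 passing from C7 to C3, the calculation gives a barrier of 31.8 kcal/mol in electronic energy above the reactant at its lowest located minimum at B3LYP-D3(BJ)/def2-SVP in the gas phase. The step as a whole carries a reaction energy in electronic energy between the separate, relaxed molecules of the two sides at B3LYP-D3(BJ)/def2-SVP in the gas phase that comes to -34.8 kcal/mol.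

Now the single points, starting with B3LYP/6-31G(d). The shift of H7 here has a barrier of 34.5 kcal/mol in electronic energy above the reactant at its lowest located minimum at B3LYP/6-31G(d)//B3LYP-D3(BJ)/def2-SVP in the gas phase. Going from B3LYP-D3(BJ)/def2-SVP to B3LYP/6-31G(d)//B3LYP-D3(BJ)/def2-SVP, in electronic energy in the gas phase, raises the barrier, counted from the reactant at its lowest located minimum, by 2.7 kcal/mol. For the whole step, the calculation arrives at a reaction energy in electronic energy between the separate, relaxed molecules of the two sides at B3LYP/6-31G(d)//B3LYP-D3(BJ)/def2-SVP in the gas phase that comes to -33.5 kcal/mol.

The remaining name on my page is M06-2X/6-311+G(d,p). The same hydrogen shift now has a barrier of 34.9 kcal/mol in electronic energy above the reactant at its lowest located minimum at M06-2X/6-311+G(d,p)//B3LYP-D3(BJ)/def2-SVP in the gas phase. Going from B3LYP-D3(BJ)/def2-SVP to M06-2X/6-311+G(d,p)//B3LYP-D3(BJ)/def2-SVP, in electronic energy in the gas phase, raises the barrier, counted from the reactant at its lowest located minimum, by 3.1 kcal/mol. The whole step carries a reaction energy in electronic energy between the separate, relaxed molecules of the two sides at M06-2X/6-311+G(d,p)//B3LYP-D3(BJ)/def2-SVP in the gas phase that comes to -30.9 kcal/mol.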